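`O=[c:2]1[o:5][c:9](-c2cccc(C(F)(F)F)c2)[n:8][s:6]1`

Question: what does "the barrier" of this step mean, and how high is it?

In the five-membered ring of the reactant, the carbonyl carbon C2 sits between the ring oxygen O5 and the sulfur S6. The ring carbon C9 is bonded to O5 and N8 and bears an aryl ring with a trifluoromethyl group in the meta position. N8 is bonded to S6. The step is drawn as `O=[c:2]1[o:5][c:9](-c2cccc(C(F)(F)F)c2)[n:8][s:6]1>>O=[C:2]=[O:5].FC(F)(F)c1cccc([C:9]#[N+:8][S-:6])c1`. As drawn, from left to right, this step is a loss of carbon dioxide from a 1,3,4-oxathiazol-2-one to a nitrile sulfide. In this step C9-O5 and S6-C2 break. C2 leaves with its two oxygens, and C9, N8 and S6 remain on the aryl ring as a chain.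

The forecaster reasoned that pulling the delocalized ring apart would cost real energy. The forecaster judged that the meta trifluoromethyl group would lower the barrier only slightly. The forecaster expected a very large stabilization from the two carbon-oxygen bonds of carbon dioxide. The forecaster reasoned that the poor stability of the nitrile sulfide and the lost ring delocalization would offset that gain, so the step should end above the reactant.

What follows is electronic energy at ωB97M-V/def2-TZVP on geometries from B3LYP-D3(BJ)/def2-SVP in the gas phase wherever nothing else is named, with each barrier counted from the reactant at its lowest located minimum. The calculation gives a barrier in electronic energy above the reactant at its lowest located minimum at ωB97M-V/def2-TZVP//B3LYP-D3(BJ)/def2-SVP in the gas phase that comes to 42.9 kcal/mol. The blind forecast of 33.0 kcal/mol for the barrier in electronic energy above the reactant at its lowest located minimum at ωB97M-V/def2-TZVP//B3LYP-D3(BJ)/def2-SVP in the gas phase came out 9.9 kcal/mol too low.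

The same saddle point can be quoted in other kinds of energy. Adding zero-point energy leads to a barrier in electronic energy with zero-point energy above the reactant at its lowest located minimum at ωB97M-V/def2-TZVP//B3LYP-D3(BJ)/def2-SVP in the gas phase that comes to 40.8 kcal/mol. The enthalpy of activation is the difference in enthalpy between the saddle point and the reactant. For this step that quantity is a barrier in enthalpy above the reactant at its lowest located minimum at ωB97M-V/def2-TZVP//B3LYP-D3(BJ)/def2-SVP in the gas phase that comes to 41.4 kcal/mol. Free energy brings a barrier in free energy (harmonic, 1 atm) above the reactant at its lowest located minimum at ωB97M-V/def2-TZVP//B3LYP-D3(BJ)/def2-SVP in the gas phase that comes to 39.7 kcal/mol. The treatment of low modes brings in a barrier in free energy (low modes after Grimme, 1 atm) above the reactant at its lowest located minimum at ωB97M-V/def2-TZVP//B3LYP-D3(BJ)/def2-SVP in the gas phase that comes to 40.0 kcal/mol. The change of standard state yields a barrier in free energy (harmonic, 1 M) above the reactant at its lowest located minimum at ωB97M-V/def2-TZVP//B3LYP-D3(BJ)/def2-SVP in the gas phase that comes to 39.7 kcal/mol and a barrier in free energy (low modes after Grimme, 1 M) above the reactant at its lowest located minimum at ωB97M-V/def2-TZVP//B3LYP-D3(BJ)/def2-SVP in the gas phase that comes to 40.0 kcal/mol.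

Turning to the level of theory, on the geometries optimised at B3LYP-D3(BJ)/def2-SVP, the saddle point's and those of the minima on both sides, the barrier in electronic energy above the reactant at its lowest located minimum in the gas phase comes to 34.8 kcal/mol at B3LYP-D3(BJ)/def2-SVP, 35.4 kcal/mol at B3LYP-D3(BJ)/6-31G(d), 34.4 kcal/mol at B3LYP-D3(BJ)/def2-TZVP, 39.6 kcal/mol at ωB97X-D/6-311+G(d,p) and 42.9 kcal/mol at ωB97M-V/def2-TZVP. Going from B3LYP-D3(BJ)/def2-SVP to B3LYP-D3(BJ)/6-31G(d)//B3LYP-D3(BJ)/def2-SVP, in electronic energy in the gas phase, moves the barrier, counted from the reactant at its lowest located minimum, by 0.6 kcal/mol, which counts as about the same. Going from B3LYP-D3(BJ)/def2-SVP to B3LYP-D3(BJ)/def2-TZVP//B3LYP-D3(BJ)/def2-SVP, in electronic energy in the gas phase, moves the barrier, counted from the reactant at its lowest located minimum, by 0.4 kcal/mol, which counts as about the same. Going from B3LYP-D3(BJ)/def2-SVP to ωB97X-D/6-311+G(d,p)//B3LYP-D3(BJ)/def2-SVP, in electronic energy in the gas phase, raises the barrier, counted from the reactant at its lowest located minimum, by 4.8 kcal/mol.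

Solvent comes last. For acetonitrile, going from the gas phase to a conductor-like polarizable continuum model of acetonitrile at B3LYP-D3(BJ)/def2-SVP, in electronic energy, lowers the barrier, counted from the reactant at its lowest located minimum, by 1.2 kcal/mol, and going from the gas phase to the SMD (solvation model based on density) continuum model of acetonitrile at B3LYP-D3(BJ)/def2-SVP, in electronic energy, lowers the barrier, counted from the reactant at its lowest located minimum, by 1.7 kcal/mol. For toluene, going from the gas phase to a conductor-like polarizable continuum model of toluene at B3LYP-D3(BJ)/def2-SVP, in electronic energy, moves the barrier, counted from the reactant at its lowest located minimum, by 0.5 kcal/mol, which counts as about the same, and going from the gas phase to the SMD (solvation model based on density) continuum model of toluene at B3LYP-D3(BJ)/def2-SVP, in electronic energy, moves the barrier, counted from the reactant at its lowest located minimum, by 0.9 kcal/mol, which counts as about the same.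

The step ends on an 18.1 kcal/mol reaction energy in electronic energy between the minima at the two ends of the path at ωB97M-V/def2-TZVP//B3LYP-D3(BJ)/def2-SVP in the gas phase. The same path shows an 8.8 kcal/mol reaction energy in electronic energy between the minima at the two ends of the path at B3LYP-D3(BJ)/def2-SVP in the gas phase. The separate molecules show a 22.6 kcal/mol reaction energy in electronic energy between the separate, relaxed molecules of the two sides at ωB97M-V/def2-TZVP//B3LYP-D3(BJ)/def2-SVP in the gas phase. The blind forecast of 8.0 kcal/mol for the reaction energy in electronic energy between the separate, relaxed molecules of the two sides at ωB97M-V/def2-TZVP//B3LYP-D3(BJ)/def2-SVP in the gas phase came out 14.6 kcal/mol too low.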